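`CC(C)c1cc[c:2]([O:3]/[CH:7]=[N:9]/C)nc1`

Start with the ring carbon C2. It sits next to the ring nitrogen of a pyridine that also carries an isopropyl group, and it holds O3. O3 is bonded to C7, a carbon with one hydrogen, and C7 is double-bonded to N9, which carries a methyl group. The whole change as drawn is `CC(C)c1cc[c:2]([O:3]/[CH:7]=[N:9]/C)nc1>>CC(C)c1cc[c:2]([N:9](C)[CH:7]=[O:3])nc1`.

As drawn, from left to right, this step is a Chapman rearrangement.

Put the two sides next to each other and the ring carbon has changed partners: C2-O3 breaks and C2-N9 forms. O3-C7 rises to a double bond, and C7-N9 drops to a single bond. N9 ends up holding the ring, the methyl group and C7, while C7 and O3 make a carbonyl group.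

Anyone planning to use this step has two plain questions. How high is the barrier for moving the ring from O3 to N9? And how far does that number differ from one level of theory to another?

The saddle point and the minima on both sides were optimised at B3LYP-D3(BJ)/def2-SVP, and every other level here is a single point on those structures. Energies are given in electronic energy at B3LYP-D3(BJ)/def2-SVP in the gas phase and a barrier is counted from the reactant at its lowest located minimum, unless something else is named. On those structures the calculation finds a barrier of 41.2 kcal/mol at B3LYP-D3(BJ)/def2-SVP in the gas phase, in electronic energy, above the reactant at its lowest located minimum. The step as a whole comes out with a -24.1 kcal/mol reaction energy at B3LYP-D3(BJ)/def2-SVP in the gas phase, in electronic energy, between the reactant and the product, each at its lowest located minimum.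

What happens to these numbers with a change of basis set alone? That level returns a barrier of 41.3 kcal/mol at B3LYP-D3(BJ)/6-31G(d)//B3LYP-D3(BJ)/def2-SVP in the gas phase, in electronic energy, above the reactant at its lowest located minimum. Beside it stands a -22.3 kcal/mol reaction energy at B3LYP-D3(BJ)/6-31G(d)//B3LYP-D3(BJ)/def2-SVP in the gas phase, in electronic energy, between the reactant and the product, each at its lowest located minimum. Going from B3LYP-D3(BJ)/def2-SVP to B3LYP-D3(BJ)/6-31G(d)//B3LYP-D3(BJ)/def2-SVP, in electronic energy in the gas phase, moves the barrier, counted from the reactant at its lowest located minimum, by 0.1 kcal/mol: the two values count as about the same.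

Next come two levels that share the basis set of the optimisation and use other functionals. The first of them returns a barrier of 40.4 kcal/mol at PBE0-D3(BJ)/def2-SVP//B3LYP-D3(BJ)/def2-SVP in the gas phase, in electronic energy, above the reactant at its lowest located minimum. For the step as a whole it has a -25.4 kcal/mol reaction energy at PBE0-D3(BJ)/def2-SVP//B3LYP-D3(BJ)/def2-SVP in the gas phase, in electronic energy, between the reactant and the product, each at its lowest located minimum. Going from B3LYP-D3(BJ)/def2-SVP to PBE0-D3(BJ)/def2-SVP//B3LYP-D3(BJ)/def2-SVP, in electronic energy in the gas phase, moves the barrier, counted from the reactant at its lowest located minimum, by 0.8 kcal/mol: the two values count as about the same.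

The second of them comes to a barrier of 42.4 kcal/mol at ωB97X-D/def2-SVP//B3LYP-D3(BJ)/def2-SVP in the gas phase, in electronic energy, above the reactant at its lowest located minimum, and the step as a whole stands at a -25.4 kcal/mol reaction energy at ωB97X-D/def2-SVP//B3LYP-D3(BJ)/def2-SVP in the gas phase, in electronic energy, between the reactant and the product, each at its lowest located minimum. Going from B3LYP-D3(BJ)/def2-SVP to ωB97X-D/def2-SVP//B3LYP-D3(BJ)/def2-SVP, in electronic energy in the gas phase, raises the barrier, counted from the reactant at its lowest located minimum, by 1.2 kcal/mol.

That leaves two levels with another basis set, and the same questions apply to them. One of them places the saddle point at a barrier of 44.4 kcal/mol at M06-2X/def2-TZVP//B3LYP-D3(BJ)/def2-SVP in the gas phase, in electronic energy, above the reactant at its lowest located minimum. Its figure for the step as a whole is a -21.7 kcal/mol reaction energy at M06-2X/def2-TZVP//B3LYP-D3(BJ)/def2-SVP in the gas phase, in electronic energy, between the reactant and the product, each at its lowest located minimum. Going from B3LYP-D3(BJ)/def2-SVP to M06-2X/def2-TZVP//B3LYP-D3(BJ)/def2-SVP, in electronic energy in the gas phase, raises the barrier, counted from the reactant at its lowest located minimum, by 3.2 kcal/mol.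

The other one yields a barrier of 41.3 kcal/mol at ωB97M-V/def2-TZVP//B3LYP-D3(BJ)/def2-SVP in the gas phase, in electronic energy, above the reactant at its lowest located minimum. Alongside that comes a -22.1 kcal/mol reaction energy at ωB97M-V/def2-TZVP//B3LYP-D3(BJ)/def2-SVP in the gas phase, in electronic energy, between the reactant and the product, each at its lowest located minimum. Going from B3LYP-D3(BJ)/def2-SVP to ωB97M-V/def2-TZVP//B3LYP-D3(BJ)/def2-SVP, in electronic energy in the gas phase, moves the barrier, counted from the reactant at its lowest located minimum, by 0.1 kcal/mol: the two values count as about the same.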